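In `Br/[CH:3]=[CH:1]/[CH:4]=[CH2:2].CO/[CH:9]=[CH:6]/C#N>>CO[C@H:9]1[C@@H:3](Br)[CH:1]=[CH:4][CH2:2][C@@H:6]1C#N`, a bromine atom sits on C3, one end of the open-chain diene, and the other end, C2, is a methylene carbon with hydrogens alone. The inner diene carbons, C1 and C4, each carry one hydrogen. The second molecule is an alkene whose two doubly bonded carbons are both substituted: C9 carries a methoxy group through its oxygen, C6 carries a cyano group through the nitrile carbon, and each of these carbons keeps one hydrogen. The methylene end of the diene meets the cyano-bearing carbon as C2-C6 forms, and the bromine-bearing end meets the methoxy-bearing carbon as C3-C9 forms. C1-C3 drops to a single bond, C2-C4 drops to a single bond, C6-C9 drops to a single bond, and C4-C1 rises to a double bond. The path treated here is the exo one, with the cyano group as the reference. The product has a new ring of six atoms, in which C3 bears the bromine, C9 the methoxy group, C6 the cyano group and C2 two hydrogens.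

This reaction's class has a card (the numbers of one class's reactions, counted together), which rests on 31 reactions of our own computing; each is, as drawn, a Diels-Alder reaction; all of them pair a 1-substituted open-chain diene with an (E)-1,2-disubstituted alkene; the card takes, of each reaction, the path that puts the dienophile's carbonyl or cyano group on its double bond exo (away from the diene's inner carbons) and places the carbon that bears it 1,3 to the diene's substituted carbon on the new ring; in all they have 10 to 11 non-hydrogen atoms. The level is ωB97M-V/def2-TZVP//B3LYP-D3(BJ)/def2-SVP in the gas phase, the energies are electronic, and a barrier counts from the separated molecules. With 20.1 kcal/mol as their median, eight of ten of the card's barriers fall between 17.6 kcal/mol and 25.6 kcal/mol. The card checks itself: one member is left out and estimated by the median of the rest, and so each in turn; the mean miss is 2.7 kcal/mol, and for 45% of the members the estimate comes within two kcal/mol. This reaction's own estimate, made without it, is 20.1 kcal/mol. Computed for this reaction itself, the barrier is 22.5 kcal/mol. That lies inside the span of the card's middle eight tenths. The estimate came out 2.4 kcal/mol too low, a miss about as large as the card's mean error of 2.7 kcal/mol. The card tells the two forming bonds by their length: in each of its reactions the shorter one and the longer one; at the saddle point, the shorter forming bond (C2-C6 here): between 2.10 Å and 2.20 Å in eight of ten of the card's reactions, 2.14 Å by the card's estimate, 2.19 Å in the calculation; the longer forming bond (C3-C9 here): between 2.25 Å and 2.41 Å in eight of ten of the card's reactions, 2.34 Å by the card's estimate, 2.25 Å in the calculation.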